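`CC(C)c1ccc([C:2]2=[CH:1][C:6](=[O:7])[C:4](=[O:3])[O:8]2)cc1`

O8-C4 and C4-C6 are the two bonds you need to find in this drawing: `CC(C)c1ccc([C:2]2=[CH:1][C:6](=[O:7])[C:4](=[O:3])[O:8]2)cc1>>CC(C)c1ccc([C:2]([CH:1]=[C:6]=[O:7])=[O:8])cc1.[C-:4]#[O+:3]`. As drawn, from left to right, this step is a loss of carbon monoxide from a furan-2,3-dione to an alpha-oxoketene. Both of those bonds break, and both belong to C4. Does any bond form between atoms that were unbonded in the reactant? None does, and you can check that pair by pair across the arrow. What, then, is the reactant? It is a five-membered ring of C2, C1, C6, C4 and O8, with O8 as its one ring oxygen. C6 is a ketone carbon carrying O7, while C4 is double-bonded to O3 and single-bonded to O8, which makes it the carbonyl carbon of a cyclic ester. What sits at the reacting atoms? C1 bears one hydrogen, and C2 bears a phenyl ring with an isopropyl group in the para position. Now look at the other side of the arrow. The larger product is an open chain: the aryl group is attached to C2, a ketone carbon, and C1 links that carbon to the ketene unit ending in C6 and O7. The other product is a diatomic molecule of C4 and O3, drawn with a formal negative charge on C4 and a formal positive charge on O3. How do the bonds between these atoms differ from the reactant? O8-C2 rises to a double bond, C6-C1 rises to a double bond, C1-C2 drops to a single bond, and C4-O3 rises to a triple bond. Reaction energies are differences between the separate, relaxed molecules of the two sides; one set of geometries, optimised at B3LYP-D3(BJ)/def2-SVP, serves both levels; the energies are electronic, in the gas phase. The reaction energy of this step is 22.9 kcal/mol at B3LYP-D3(BJ)/def2-SVP, 14.8 kcal/mol at ωB97M-V/def2-TZVP; that is a shift of -8.1 kcal/mol. Within the class, over 350 counted steps, the same change of level shifts the reaction energy by -8.0 kcal/mol in the median, by -8.7 kcal/mol to -6.3 kcal/mol in eight of ten; among those counted, this step lies inside that span. For a further step of this class, take 8.0 kcal/mol off the value at B3LYP-D3(BJ)/def2-SVP, and the result estimates that step's reaction energy at ωB97M-V/def2-TZVP, usually to within 1.7 kcal/mol, that span's farthest reach from its median; the margin tells how well the one level can stand in for the other in this class, not how accurate either is. On this step: 22.9 kcal/mol less 8.0 kcal/mol gives 14.9 kcal/mol; at ωB97M-V/def2-TZVP the calculation gives 14.8 kcal/mol; the two values lie 0.1 kcal/mol apart, inside the margin.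

How often such an estimate holds was counted on some computed cases of the class; for further cases it may hold less often.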